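At the reactant end of the path, with every bond still as drawn, the step reads `O=[c:4]1[o:5][c:9](-c2ccc(-c3ccccc3F)cc2)[n:7][s:8]1>>O=[C:4]=[O:5].Fc1ccccc1-c1ccc([C:9]#[N+:7][S-:8])cc1`. The step drawn here, read from left to right, is a loss of carbon dioxide from a 1,3,4-oxathiazol-2-one to a nitrile sulfide.

The reactant is a neutral five-membered ring with an exocyclic carbonyl group on one ring carbon and an aryl group on the other. Walking round the ring from the carbonyl carbon C4 gives O5, then C9, then N7, then S8, and S8 closes back onto C4. C4 thus sits between two heteroatoms, O5 and S8, and bears the carbonyl oxygen, which has no label of its own. C9 sits between O5 and N7, and its third neighbour is the aryl group. That group is a benzene ring joined to C9 through one of its carbons. At the para position this ring carries a second benzene ring, and the second ring has a fluorine atom ortho to the bond that links the two rings. O5, N7 and S8 bear no substituent, and no atom of the five-membered ring bears hydrogen.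

Two bonds of the ring break in this step. C9-O5 breaks, which detaches O5 from the carbon that bears the aryl group. S8-C4 breaks, which detaches the carbonyl carbon from sulfur. The fragment made of C4, O5 and the carbonyl oxygen leaves as carbon dioxide, and in it C4-O5 rises to a double bond, so C4 ends with two double bonds to oxygen. The other fragment keeps C9, N7 and S8 as an open chain, with the aryl group still on C9. C9-N7, a double bond as drawn in the ring, is a triple bond in the nitrile sulfide. The nitrogen-sulfur bond stands on both sides of the arrow, and so does the bond from C9 to the aryl group. No bond forms between atoms that were unbonded in the reactant. The reactant and carbon dioxide carry no formal charges, while the nitrile sulfide is drawn with a formal positive charge on N7 and a formal negative charge on S8.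

Counted from the minimum at the reactant end of the path, the energies are electronic, at B3LYP-D3(BJ)/def2-SVP in the gas phase; how far a bond has come is measured by the share made of its change in Wiberg bond order from end to end of the path. The barrier comes to 33.7 kcal/mol, the reaction energy to +8.4 kcal/mol. The saddle point has C9-O5 at 2.05 Å (bond order 0.27) and S8-C4 at 2.20 Å (bond order 0.52). At the saddle point the two breaking bonds have come 62% of their way on the mean; its class, 44 steps computed alike, has a median of 62%, with eight of ten from 61% to 63%: this step lies at that median. Cut in two at their median reaction energy, +8.6 kcal/mol, these steps stand so: the less uphill half has its saddle points at a median of 62%, the other half at 62%: within a point of each other: in this class the two halves do not part; this step is of the less uphill half. The 87 classes computed alike, cut in three by their median reaction energies: in the most downhill third (-107.9 kcal/mol to -31.5 kcal/mol) the classes' saddle points lie at a median of 27%, in the middle third at 39%, in the third at the uphill end (-9.5 kcal/mol to +39.7 kcal/mol) at 51%; this step's class, at +8.6 kcal/mol, is of the last third; for related steps textbooks know this direction, the more downhill the earlier the saddle point, as the Hammond postulate. In 100 of every 100 steps of this step's class the bond that stands in C9-O5's place is further along at the saddle point than the one in S8-C4's, in 0 the other way round; in 0 the two are level or no call can be made; in this step C9-O5 is the further along. A next step of this step's class has one point to allow for around the class's median: eight of ten or more of its steps keep within that. On the same geometries the more reliable ωB97M-V/def2-TZVP gives this step a barrier of 41.5 kcal/mol and a reaction energy of +17.4 kcal/mol. At ωB97M-V/def2-TZVP the median reaction energy for this step's class would be about +18 kcal/mol in place of +8.6 kcal/mol.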